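Question: for the splitting of `O=[CH:8][CH2:9][CH2:4][CH:1]=O` into `C=C` and `O=CC=O`, how does the calculated barrier depend on the level of theory at which the energy is evaluated?

Answer: the bonds change within a ring of four atoms at the saddle point, made up of C1, C4, C9 and C8. With labels the step is `O=[CH:8][CH2:9][CH2:4][CH:1]=O>>[CH2:9]=[CH2:4].O=[CH:8][CH:1]=O`. In the reactant these four carbons stand in a chain, each aldehyde carbon joined to one methylene carbon. C1-C4 breaks and C9-C8 breaks, which frees the two methylene carbons as one fragment. C4-C9 rises to a double bond and gives the ethene product. C1-C8 forms between the two aldehyde carbons, and the two carbonyl groups leave joined to each other as the second product. Both oxygen atoms keep their bonds as drawn.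

The saddle point and the minima on both sides of it were optimised at B3LYP-D3(BJ)/def2-SVP in the gas phase; every other level is a single point on those geometries. Two things are open. By how much does the barrier differ when the energy is taken at another level? How high is it at each level?

As the convention for the energies, what follows is electronic energy at B3LYP-D3(BJ)/def2-SVP in the gas phase wherever nothing else is named, with each barrier counted from the minimum at the reactant end of the path.

The shifts come ahead of the barriers, starting with the level that keeps the basis set of the optimisation. In the calculation, going from B3LYP-D3(BJ)/def2-SVP to B3LYP/def2-SVP//B3LYP-D3(BJ)/def2-SVP, in electronic energy in the gas phase, moves the barrier, counted from the minimum at the reactant end of the path, by 0.2 kcal/mol, which counts as about the same. Next comes one of the two levels with the triple-zeta basis set. Here going from B3LYP-D3(BJ)/def2-SVP to ωB97M-V/def2-TZVP//B3LYP-D3(BJ)/def2-SVP, in electronic energy in the gas phase, moves the barrier, counted from the minimum at the reactant end of the path, by 0.7 kcal/mol, which counts as about the same.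

Now the barriers themselves, with the remaining level among them. For the four-atom saddle point of this step, the barrier in electronic energy above the minimum at the reactant end of the path in the gas phase, always with the saddle point and the minima on both sides as optimised at B3LYP-D3(BJ)/def2-SVP, comes to 87.1 kcal/mol at B3LYP-D3(BJ)/def2-SVP, 87.3 kcal/mol at B3LYP/def2-SVP, 86.1 kcal/mol at M06-2X/def2-TZVP and 87.8 kcal/mol at ωB97M-V/def2-TZVP.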